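Question: how high is the barrier of the ring closure `N#C[C:6]#[N+:5][O-:7].O=[N+]([O-])/[CH:3]=[CH:8]/C(F)(F)F>>N#C[C:6]1=[N:5][O:7][C@@H:8](C(F)(F)F)[C@@H:3]1[N+](=O)[O-]`, and what does each level of theory give for it?

Two bonds have to be made: C6-C3 forms and O7-C8 forms. No bond is broken outright. C6-N5 drops to a double bond and C3-C8 drops to a single bond. The partners are `N#C[C:6]#[N+:5][O-:7]`, in which a cyano group stands on C6 and O7 carries the negative formal charge, and `O=[N+]([O-])/[CH:3]=[CH:8]/C(F)(F)F`, in which the nitro group stands on C3 and the trifluoromethyl group on C8. In the product `N#C[C:6]1=[N:5][O:7][C@@H:8](C(F)(F)F)[C@@H:3]1[N+](=O)[O-]` the cyano-bearing carbon is joined to the nitro-bearing carbon, and the oxygen to the carbon with the trifluoromethyl group. At the saddle point the reacting atoms form a ring of five atoms. The saddle point and the minima on both sides were optimised at B3LYP-D3(BJ)/def2-SVP in the gas phase; every other level is a single point on those structures.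

What does the climb to this saddle point cost, and by how much does the number differ among these levels? As a convention, energies are given in electronic energy at B3LYP-D3(BJ)/def2-SVP in the gas phase, unless something else is named, and a barrier is counted from the separated molecules. In the calculation, the barrier in electronic energy above the separated molecules in the gas phase, always with the saddle point and the minima on both sides as optimised at B3LYP-D3(BJ)/def2-SVP, comes to 10.4 kcal/mol at B3LYP-D3(BJ)/def2-SVP, 13.5 kcal/mol at B3LYP-D3(BJ)/def2-TZVP, 10.4 kcal/mol at PBE0-D3(BJ)/def2-SVP, 13.6 kcal/mol at ωB97M-V/def2-TZVP, 15.3 kcal/mol at ωB97X-D/6-311+G(d,p) and 13.7 kcal/mol at ωB97X-D/def2-SVP.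

What does the step release? At the geometry's own level the calculation finds a reaction energy in electronic energy between the separate, relaxed molecules of the two sides at B3LYP-D3(BJ)/def2-SVP in the gas phase that comes to -38.7 kcal/mol. With the second basis set there is a reaction energy in electronic energy between the separate, relaxed molecules of the two sides at B3LYP-D3(BJ)/def2-TZVP//B3LYP-D3(BJ)/def2-SVP in the gas phase that comes to -33.8 kcal/mol. The computed values continue with a reaction energy in electronic energy between the separate, relaxed molecules of the two sides at PBE0-D3(BJ)/def2-SVP//B3LYP-D3(BJ)/def2-SVP in the gas phase that comes to -45.5 kcal/mol. Next comes a reaction energy in electronic energy between the separate, relaxed molecules of the two sides at ωB97M-V/def2-TZVP//B3LYP-D3(BJ)/def2-SVP in the gas phase that comes to -47.6 kcal/mol.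

Now the shifts against the geometry's own level, in the same order. For the barrier, going from B3LYP-D3(BJ)/def2-SVP to B3LYP-D3(BJ)/def2-TZVP//B3LYP-D3(BJ)/def2-SVP, in electronic energy in the gas phase, raises the barrier, counted from the separated molecules, by 3.2 kcal/mol. Going from B3LYP-D3(BJ)/def2-SVP to PBE0-D3(BJ)/def2-SVP//B3LYP-D3(BJ)/def2-SVP, in electronic energy in the gas phase, moves the barrier, counted from the separated molecules, by 0.1 kcal/mol, which counts as about the same. Going from B3LYP-D3(BJ)/def2-SVP to ωB97M-V/def2-TZVP//B3LYP-D3(BJ)/def2-SVP, in electronic energy in the gas phase, raises the barrier, counted from the separated molecules, by 3.3 kcal/mol. Going from B3LYP-D3(BJ)/def2-SVP to ωB97X-D/6-311+G(d,p)//B3LYP-D3(BJ)/def2-SVP, in electronic energy in the gas phase, raises the barrier, counted from the separated molecules, by 4.9 kcal/mol. Going from B3LYP-D3(BJ)/def2-SVP to ωB97X-D/def2-SVP//B3LYP-D3(BJ)/def2-SVP, in electronic energy in the gas phase, raises the barrier, counted from the separated molecules, by 3.3 kcal/mol.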